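`COc1ccccc1-[n:3]1[n:4][n:1][c:9](C)[n:5]1`

Take a look at the drawing before anything else. The five-membered ring holds four nitrogens and one carbon, and if you walk around it you meet N3, N4, N1, C9 and N5 in that order. C9 is the carbon, and it carries a methyl group. N3 carries a benzene ring, and that benzene ring has a methoxy group on the carbon next to the one bonded to N3. N5 sits between N3 and C9 and bears no substituent. N4 and N1 are bonded to each other, and neither of them bears a substituent. Here is the step as drawn: `COc1ccccc1-[n:3]1[n:4][n:1][c:9](C)[n:5]1>>COc1ccccc1[N-:3][N+:5]#[C:9]C.[N:4]#[N:1]`. The step drawn here, read from left to right, is a loss of dinitrogen from a 2,5-disubstituted tetrazole to a nitrile imine.

Read the labels and you can see what must happen. C9-N1 breaks and N3-N4 breaks, so N4 and N1 leave as a molecule of dinitrogen. What stays behind is a chain of N3, N5 and C9, with the aryl group at one end and the methyl group at the other. In the drawn product N3 carries the negative charge, N5 carries the positive charge, and C9-N5 is a triple bond.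

What would you predict from this alone? Try it yourself before you read on. The forecaster reasoned that a carbon-nitrogen bond and a nitrogen-nitrogen bond must both stretch before the release of dinitrogen pays anything back. It expected the methyl group on C9 and the aryl group on N3 to ease that cost somewhat. What about the sequence of the two breaking bonds? The forecaster expected C9-N1 to change before N3-N4. It reasoned that the methyl group would support C9 as that bond lengthens. It thought that the tightening of C9-N5 would assist as well. It argued that conjugation with the aryl group would hold N3-N4 until dinitrogen was nearly formed. The forecaster reasoned that much reorganisation must come before any energy is paid back, and it expected a central transition state. It also expected a single saddle with no intermediate, which would make a path in one stage.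

Now you walk the path, and your eye stays on C9-N1 and N3-N4 all the way. Two conventions come along with you. Here energies are given in electronic energy at B3LYP-D3(BJ)/def2-SVP in the gas phase, unless something else is named, and a barrier is counted from the minimum at the reactant end of the path. For the bonds, bond orders are Wiberg bond orders in the IAO basis.

How many stages do you meet? The blind forecast that the path would run in one stage holds: the path has a single stage.

Stop partway up the climb and look at the two ring bonds that have to break. At 27% of the stretch of the path in which the bonds change the electronic energy at B3LYP-D3(BJ)/def2-SVP in the gas phase is 25.4 kcal/mol above the minimum at the reactant end of the path, with C9-N1 at 1.40 Å (bond order 1.13), N3-N4 at 1.82 Å (0.72).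

Now the timing of those two bonds. N3-N4 reaches half of its change at 32% of the stretch of the path in which the bonds change. C9-N1 reaches half of its change at 55% of that stretch. The blind forecast that C9-N1 would change before N3-N4 along the path does not hold: along the path C9-N1 lags behind N3-N4.

How high is the top of the path? The calculation gives a 37.0 kcal/mol barrier in electronic energy above the minimum at the reactant end of the path at B3LYP-D3(BJ)/def2-SVP in the gas phase. Beside it stands a 45.8 kcal/mol barrier in electronic energy above the minimum at the reactant end of the path at ωB97M-V/def2-TZVP//B3LYP-D3(BJ)/def2-SVP in the gas phase. The blind forecast of 38.0 kcal/mol for the barrier in electronic energy above the minimum at the reactant end of the path at B3LYP-D3(BJ)/def2-SVP in the gas phase came out 1.0 kcal/mol too high, which counts as a hit.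

Where does that top lie? The transition state lies at 61% of the stretch of the path in which the bonds change. On its position, the blind forecast that the transition state would be central does not hold: judged by how far the bond changes have come, the transition state is late.

Now go to that saddle and look at the same two ring bonds again. At 61% of the stretch of the path in which the bonds change the electronic energy at B3LYP-D3(BJ)/def2-SVP in the gas phase is 37.0 kcal/mol above the minimum at the reactant end of the path, with C9-N1 at 1.78 Å (bond order 0.54), N3-N4 at 2.18 Å (0.31).

What remains? At 61% of that stretch the path is not yet at its end: the energy there lies 19.9 kcal/mol above the minimum at the product end of the path. The whole step has a reaction energy in electronic energy between the minima at the two ends of the path at B3LYP-D3(BJ)/def2-SVP in the gas phase that comes to 17.1 kcal/mol.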